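Start with what the drawing shows: `Fc1ccc([N:9]=[N+:3]=[N-:2])cc1` and `C/[CH:7]=[CH:1]/CC#N`. In the azide, N9 carries the fluorophenyl ring, N2 is the terminal nitrogen, and N3 stands between them. In the alkene, C7 carries a methyl group and C1 carries a cyanomethyl group, with a methylene between C1 and the cyano group. What has to be known first is how many ways these ends can meet. The azide offers N9 and N2, the alkene offers C7 and C1, and that allows two pairings. On path 1, N9 meets C7 and N2 meets C1: `Fc1ccc([N:9]=[N+:3]=[N-:2])cc1.C/[CH:7]=[CH:1]/CC#N>>C[C@@H:7]1[N:9](c2ccc(F)cc2)[N:3]=[N:2][C@H:1]1CC#N`. On path 2, N9 meets C1 and N2 meets C7: `Fc1ccc([N:9]=[N+:3]=[N-:2])cc1.C/[CH:7]=[CH:1]/CC#N>>C[C@H:7]1[N:2]=[N:3][N:9](c2ccc(F)cc2)[C@@H:1]1CC#N`. Each path forms two bonds and closes a ring of five atoms, and in each drawn product C7-C1 and N9-N3 drop to single bonds. On path 1 the methyl carbon sits next to N9; on path 2 the cyanomethyl carbon does.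

What could be said before any calculation? The forecaster reasoned that the cyano group would act only through the methylene, by induction. The forecaster reasoned that this pull would leave C1 slightly poorer in electrons than C7, which is probably mistaken, as such a pull tends to draw the π electrons toward C1. The forecaster judged that the methyl group would make C7 the slightly richer carbon, which is probably also mistaken, as a methyl group usually enriches the far carbon, here C1. The forecaster mistook N2 for the nucleophilic end, which in an azide is the substituted nitrogen, here N9, and so reasoned that N2 would reach for C1. The forecaster thought that N9 would pair with C7. The forecaster argued that the aryl-bearing nitrogen should sit beside the methyl group and should avoid the cyanomethyl arm. The forecaster expected that path 1 would have the lower barrier.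

Now the barriers. What follows is electronic energy at ωB97M-V/def2-TZVP on geometries from B3LYP-D3(BJ)/def2-SVP in the gas phase, with each barrier counted from the separated molecules, wherever nothing else is named. The blind forecast that path 1 would have the lower barrier does not hold: the barrier in electronic energy above the separated molecules at ωB97M-V/def2-TZVP//B3LYP-D3(BJ)/def2-SVP in the gas phase on path 2, 19.3 kcal/mol, and that on path 1, 19.5 kcal/mol, are about the same.

What do the saddle points look like? In both, the reacting atoms form a ring of five atoms. What has to be known here is how long each new bond still is. Path 1 comes first, with N9-C7 and N2-C1. N9-C7 at the transition state of path 1, 2.18 Å, is longer than N2-C1, 2.12 Å. A length says where the atoms stand, and a second measure is needed. Bond orders are Wiberg bond orders in the IAO basis, at B3LYP-D3(BJ)/def2-SVP. N9-C7 has made 32% of its change in bond order at the transition state of path 1, and N2-C1 has made 38% of its change in bond order. Path 2 then faces both questions, with N9-C1 and N2-C7. N2-C7 at the transition state of path 2, 2.09 Å, is shorter than N9-C1, 2.17 Å. N9-C1 has made 33% of its change in bond order at the transition state of path 2, and N2-C7 has made 40% of its change in bond order.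

Where along each path do these structures stand? The transition state is early in both paths.

Do the two products stand apart in energy? The reaction energy in electronic energy between the separate, relaxed molecules of the two sides at ωB97M-V/def2-TZVP//B3LYP-D3(BJ)/def2-SVP in the gas phase on path 2, -31.1 kcal/mol, and that on path 1, -31.6 kcal/mol, are about the same.

How wide is the gap between the two barriers? The barrier in electronic energy above the separated molecules at ωB97M-V/def2-TZVP//B3LYP-D3(BJ)/def2-SVP in the gas phase of path 1 and that of path 2 lie 0.2 kcal/mol apart, which counts as about the same. Path 2 and path 1 lie too close to name a winner.

One check remains, on the method that produced the geometries. The barrier in electronic energy above the separated molecules at B3LYP-D3(BJ)/def2-SVP in the gas phase on path 2, 13.0 kcal/mol, and that on path 1, 13.0 kcal/mol, are about the same.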